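The forecaster could see the structures and the bonds that change, and it could see no number of the calculation. The reaction as drawn is `C/[CH:7]=[CH:9]\O.N/[N:4]=[CH:8]/N>>C[C@H:7]1[C@@H:9](O)[N:4](N)[C@H:8]1N`. Here partner A is `C/[CH:7]=[CH:9]\O`, which bears C7 and C9, and partner B is `N/[CH:8]=[N:4]/N`, which bears N4 and C8. C7-C8 and C9-N4 form, while C9-C7 and C8-N4 drop to single bonds. The product has a ring of four atoms: C7, C9, N4 and C8. C9 bears the hydroxy group, C7 bears the methyl group, and C8 and N4 each bear an amino group.

How would the two new bonds come about? The forecaster reasoned that the hydroxy group on C9 would push electron density onto C7. It expected C8 to be the electrophilic carbon and N4 to be the nucleophilic site. It expected C7 to attack C8 first and N4 to capture C9 only then. At the saddle point it expected C7-C8 to be well advanced and C9-N4 to be still long.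

How high would the climb be? The forecaster reasoned that closing two double bonds in concert into a ring of four would be electronically disfavored. It thought that the donor groups on both sides would ease the charge separation.

Where along the path would the saddle point lie? The forecaster judged that the geometry would be neither reactant-like nor product-like overall, and that the transition state would sit centrally.

Now to the calculation, and to the partners before they meet. Where do their frontier orbitals sit? Partner A has the HOMO of partner A at -5.9 eV at B3LYP-D3(BJ)/def2-SVP and the LUMO of partner A at 1.1 eV at B3LYP-D3(BJ)/def2-SVP. Partner B has the HOMO of partner B at -5.2 eV at B3LYP-D3(BJ)/def2-SVP and the LUMO of partner B at 0.9 eV at B3LYP-D3(BJ)/def2-SVP. Across the two partners, the gap from the HOMO of partner B to the LUMO of partner A at B3LYP-D3(BJ)/def2-SVP, 6.3 eV, is smaller than the gap from the HOMO of partner A to the LUMO of partner B at B3LYP-D3(BJ)/def2-SVP, 6.8 eV.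

What does the route between reactants and product look like? The calculation locates a saddle point with a single imaginary frequency of 1053i cm-1, and the path runs in one stage.

How long are the forming bonds at that point? The optimised structure has C7-C8 at 2.06 Å at the transition state. The forecast of 2.05 Å for C7-C8 is 0.01 Å shorter than the calculated value and counts as a hit. For the other new bond the saddle point shows C9-N4 at 2.05 Å. The forecast of 2.60 Å for C9-N4 is 0.55 Å longer than the calculated value. For comparison, the product end of the path has C7-C8 at 1.57 Å at the product end of the path and C9-N4 at 1.45 Å.

What does it cost to reach this geometry? What follows is electronic energy at M06-2X/def2-TZVP on geometries from B3LYP-D3(BJ)/def2-SVP in the gas phase wherever nothing else is named, with each barrier counted from the separated molecules. Three levels can be set side by side here: the barrier in electronic energy above the separated molecules in the gas phase, always with the saddle point and the minima on both sides as optimised at B3LYP-D3(BJ)/def2-SVP, comes to 55.0 kcal/mol at B3LYP-D3(BJ)/def2-SVP, 57.9 kcal/mol at ωB97M-V/def2-TZVP and 58.3 kcal/mol at M06-2X/def2-TZVP. The blind forecast of 36.0 kcal/mol for the barrier in electronic energy above the separated molecules at M06-2X/def2-TZVP//B3LYP-D3(BJ)/def2-SVP in the gas phase lies 22.3 kcal/mol under the calculated value.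

How much charge passes between the partners, and where does it sit? The charges are IAO charges and the bond orders are of Wiberg's kind, in the IAO basis, at B3LYP-D3(BJ)/def2-SVP. In the computed saddle point, partner A has given up 0.09 e of charge at the transition state, and partner B has taken up 0.09 e of charge at the transition state. On partner A, the atom C7 carries -0.22 e on C7 at the reactant end of the path and then -0.32 e on C7 at the transition state. Its neighbour C9 carries 0.05 e on C9 at the reactant end of the path and then 0.24 e on C9 at the transition state. On partner B, the atom N4 carries -0.24 e on N4 at the reactant end of the path and then -0.46 e on N4 at the transition state. Its neighbour C8 carries 0.10 e on C8 at the reactant end of the path and then 0.20 e on C8 at the transition state.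

How far have the bonds come at the saddle point? The two forming bonds stand at a bond order of 0.41 for C7-C8 and a bond order of 0.32 for C9-N4. The two bonds drawn double in the partners show a bond order of 1.16 for C9-C7 and a bond order of 1.12 for C8-N4. Measured against the whole change, C7-C8 stands at 44% of its change in bond order, and C9-N4 stands at 32% of its change in bond order. Across the pair, on average the two forming bonds stand at 38% of their change in bond order. The motion over the barrier divides as well: C7-C8 makes up 53% of the stretching of the two forming bonds in the imaginary mode, and C9-N4 makes up 47% of the stretching of the two forming bonds in the imaginary mode. The structure has a synchronicity of 0.85 at the transition state. On its place along the path, the blind forecast that the transition state would be central does not hold: this is an early transition state.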